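`C[C:2](C)(c1ccc(F)cc1)[C:9](=O)[N-:5][Br:3]`

One bond has to be made and two have to be broken: C2-N5 forms, C2-C9 breaks and N5-Br3 breaks, in the reaction `C[C:2](C)(c1ccc(F)cc1)[C:9](=O)[N-:5][Br:3]>>C[C:2](C)(c1ccc(F)cc1)[N:5]=[C:9]=O.[Br-:3]`. As drawn, from left to right, this step is a Hofmann rearrangement of an N-haloamide anion to an isocyanate and a halide ion. Read the left side atom by atom. C2 is a quaternary carbon: it carries two methyl groups, the fluorophenyl ring and C9. C9 is the carbonyl carbon, with its oxygen and with N5 on its other side. N5 holds the formal negative charge and is bonded to Br3. Now the right side. C2 keeps both methyl groups and the ring, and its fourth bond goes to N5. C9 is bonded to N5 and keeps its oxygen, and C9-N5 rises to a double bond. Br3 stands alone as a bromide ion, and the negative charge goes with it. The fluorine stays on the ring on both sides of the arrow, and no bond to it or to any methyl carbon appears among those that change. The whole job happens at C2, C9, N5 and Br3: C2 swaps C9 for N5 as its partner, and N5 gives up Br3.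

For the bonds, charges are IAO charges and bond orders are Wiberg bond orders in the IAO basis. Where does the transition state lie along the way? The transition state is reached at 30% of the stretch of the path in which the bonds change. Judged by how far the bond changes have come at the transition state, 42% on average (under 40% early, over 60% late), the transition state is central; the per cent of the stretch says where it lies on the way, which is another measure. Do N5-Br3 and C2-N5 change in step, or does one of them run ahead of the other? Along the path C2-N5 lags behind N5-Br3. Along the path the bonds change in one stage. For the two bonds at N5, N5-Br3 reaches half of its change at 27% of the stretch of the path in which the bonds change, and C2-N5 reaches half of its change at 62% of that stretch.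

Energies need a convention: unless the sentence names something else, read every energy as electronic energy at B3LYP-D3(BJ)/ma-def2-SVP (with p functions on hydrogen) in a conductor-like polarizable continuum model of water and every barrier as measured from the minimum at the reactant end of the path; the geometries were optimised in that medium too. Keep an eye on C2-N5, C2-C9 and N5-Br3: once 26% of the stretch of the path in which the bonds change lies behind, the electronic energy at B3LYP-D3(BJ)/ma-def2-SVP (with p functions on hydrogen) in a conductor-like polarizable continuum model of water has come to 13.6 kcal/mol above the minimum at the reactant end of the path; C2-N5 measures 2.31 Å (bond order 0.14), C2-C9 measures 1.81 Å (0.57), N5-Br3 measures 2.43 Å (0.48). How high is the barrier? The climb comes out as a barrier of 14.2 kcal/mol above the minimum at the reactant end of the path, in electronic energy at B3LYP-D3(BJ)/ma-def2-SVP (with p functions on hydrogen) in a conductor-like polarizable continuum model of water. Beside it stands a barrier of 20.5 kcal/mol above the minimum at the reactant end of the path, in electronic energy at ωB97M-V/def2-TZVP//B3LYP-D3(BJ)/ma-def2-SVP (with p functions on hydrogen) in a conductor-like polarizable continuum model of water.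

Turn to C2-N5 once more, with C2-C9 and N5-Br3 beside it: once 97% of the stretch of the path in which the bonds change lies behind, the electronic energy at B3LYP-D3(BJ)/ma-def2-SVP (with p functions on hydrogen) in a conductor-like polarizable continuum model of water has come to 28.9 kcal/mol below the minimum at the reactant end of the path; C2-N5 measures 1.53 Å (bond order 0.84), C2-C9 measures 2.24 Å (0.04), N5-Br3 measures 3.24 Å (0.01). The point at 97% of that stretch is not the path's end: its energy stands 17.9 kcal/mol above the minimum at the product end of the path. The calculation gives a reaction energy of -46.8 kcal/mol between the minima at the two ends of the path, in electronic energy at B3LYP-D3(BJ)/ma-def2-SVP (with p functions on hydrogen) in a conductor-like polarizable continuum model of water.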